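`C1CC(CCO1)Nc1nc2c(n[c:3]([NH:6][C:5](=[O:7])[c:1]3c(cccc3)Cl)[n:2]2C)cn1`

I start with what stays put. The fused ring system keeps its methyl on N2, the ring with the oxygen stays on its amine, and the chlorophenyl ring stays on C5. Here is the molecule: `C1CC(CCO1)Nc1nc2c(n[c:3]([NH:6][C:5](=[O:7])[c:1]3c(cccc3)Cl)[n:2]2C)cn1`. I read the moving part off it: C5-N6. No bond forms or breaks: this is a rotation about the bond from carbon to nitrogen of an N-aryl amide. I look at the two partners on N6, C3 and H6. In the starting form C3 stands on the side of O7, and in the final form H6 does. Geometries and energies were computed with the neural network potential OrbMol v2.

The forecaster saw the drawing, the type of step and a note on the start, and no number. It took the start for the usual trans secondary amide, with the fused ring, the amide plane and the hydrogen lying nearly flat, O7 toward the methyl on N2 and H6 leaning toward the ring nitrogen on the other flank, and it credited those contacts with some extra stability. It reasoned that rotation broke the donation from the lone pair of N6 into the carbonyl, and that this donation was already weakened, since the electron-poor ring at C3 shared the same lone pair and the twisted chlorophenyl ring added little. That put the barrier under that of a simple alkyl amide, with the chlorine and the methyl adding only mild crowding at the top and the lost flat contacts pushing it up a little. It judged the final form, a cis amide with both ring systems on one side and H6 beside O7, to lie uphill, given the contact between the rings, the forced twisting and a poorer dipole alignment in the gas phase. At the saddle it pictured C5-N6 giving up its partial double bond and stretching.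

Now the numbers. The scale is gas-phase electronic energy, from the first minimum. The path takes a climb of 15.0 kcal/mol to the saddle point. The path began from a single starting conformer. The forecast of 15.5 kcal/mol for the barrier came out 0.5 kcal/mol too high. Counted from the start, the final form is 3.1 kcal/mol higher. For end minus start the forecast stood at 4.0 kcal/mol, 0.9 kcal/mol too high. The final form faces a return barrier of 11.9 kcal/mol. OrbMol v2 approximates ωB97M-V/def2-TZVPD.

Now the axis. C5-N6 is 1.46 Å at the top of the barrier, against 1.38 Å in the starting form and 1.39 Å in the final form. On the axis at the saddle point the forecaster offered 1.44 Å, which is 0.02 Å too short. I check the carbonyl. At the top of the barrier C5-O7 stands at 1.19 Å; it is 1.21 Å in the starting form and 1.21 Å in the final form. C5-C1 is 1.50 Å in the starting form, 1.49 Å at the top of the barrier and 1.50 Å in the final form. I watch the nitrogen. The total of the bond angles around N6 goes from 356° in the starting form to about 345° at the top of the barrier and to 358° in the final form. I follow the torsions. The torsion angle O7-C5-N6-H6 reads 77° at the top of the barrier, against about -165° in the starting form and about 0° in the final form. In the starting form the torsion O7-C5-N6-C3 is about -10°, at the top of the barrier -59°, in the final form about -165°. At the top of the barrier C3 and H6 straddle the carbonyl plane and lean toward O7. I look outward along the molecule. The group joined through C3-N6 turns as well: the twist about C3-N6 (zero when flat) is about 60° in the starting form, about 35° at the top of the barrier and about 35° in the final form. The starting form is more twisted about this bond than the nearly flat shape the forecaster pictured. A turn about C5-C1 comes with the motion. Only one of the two paths over the top was calculated.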